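How far can reasoning from the structures alone take me on this step, `CC(C)C[c:3]1[n:11][n:8][cH:6][n:5][n:1]1.C[C:4]#[CH:2]>>CC(C)C[C@@:3]12[N:11]=[N:8][C@@H:6]([N:5]=[N:1]1)[CH:2]=[C:4]2C`, and where does the calculation then land?

Start where the forecaster started: it thought of an electron-poor ring pulling density out of a triple bond, with C3 and C6 as the ring carbons that would take up the alkyne. As drawn, from left to right, this step is a Diels-Alder reaction of an azine with an alkyne. Partner A is `CC(C)C[c:3]1[n:11][n:8][cH:6][n:5][n:1]1`, which bears N1, C3, N5, C6, N8 and N11, and partner B is `[CH:2]#[C:4]C`, which bears C2 and C4.

Now read the drawing with me, slowly, because everything else grows out of it. The six-membered ring runs C3, N11, N8, C6, N5, N1 and back to C3. C3 carries the isobutyl group and C6 carries a hydrogen. In the alkyne, C4 carries the methyl group and C2 is the terminal carbon. Two bonds form, C3-C4 and C6-C2, and the two ring carbons become the bridgeheads of a bicyclic product. In the drawn product, N1-N5 and N11-N8 are double bonds, and so is C4-C2.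

From there the argument went to the two new bonds. The forecaster reasoned that the isobutyl group would make C3 a slightly poorer acceptor than C6. It expected the methyl group to push filled-orbital density toward C2. Both effects should point the same way, and C6-C2 should be the shorter of the two forming bonds at the transition state. The forecaster thought that C3-C4 would also be slowed by the isobutyl and methyl groups meeting there. The forecaster judged the ring only moderately activated and the alkyne unactivated, and it reasoned its way from there to an estimate of the barrier. It expected a strongly exothermic addition with forming bonds still long at the saddle point, so the transition state should sit early on the path.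

Now let us open the calculation and take each item in turn. The path runs in one stage. For all that comes next, the level is ωB97M-V/def2-TZVP//B3LYP-D3(BJ)/def2-SVP in the gas phase, the energies are given in electronic energy and a barrier is counted from the complex of the two partners, unless something else is named.

How high is the climb? Keeping the structures of the saddle point and of the minima on both sides as B3LYP-D3(BJ)/def2-SVP gave them, the barrier in electronic energy above the complex of the two partners in the gas phase is 21.6 kcal/mol at B3LYP-D3(BJ)/def2-SVP, 23.1 kcal/mol at B3LYP-D3(BJ)/def2-TZVP, 18.4 kcal/mol at PBE0-D3(BJ)/def2-SVP, 26.2 kcal/mol at ωB97X-D/def2-TZVP and 24.6 kcal/mol at ωB97M-V/def2-TZVP. The blind forecast of 23.0 kcal/mol for the barrier in electronic energy above the complex of the two partners at ωB97M-V/def2-TZVP//B3LYP-D3(BJ)/def2-SVP in the gas phase lies 1.6 kcal/mol under the calculated value and counts as a hit. Beyond the saddle point lies a reaction energy that comes to -32.0 kcal/mol between the minima at the two ends of the path, in electronic energy at ωB97M-V/def2-TZVP//B3LYP-D3(BJ)/def2-SVP in the gas phase.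

Now the forming bonds, one at a time. The optimised saddle point has C3-C4 at 2.37 Å at the transition state. The forecast of 2.35 Å for C3-C4 is 0.02 Å shorter than the calculated value and counts as a hit. Turn to the other pair of carbons, and the same structure has C6-C2 at 2.05 Å. The forecast of 2.15 Å for C6-C2 is 0.10 Å longer than the calculated value and counts as a hit. The finished bonds stand at C3-C4 at 1.51 Å at the product end of the path and C6-C2 at 1.48 Å.

The orbitals of the separate partners come next: the calculation places the HOMO of partner B at -7.3 eV at B3LYP-D3(BJ)/def2-SVP and the LUMO of partner A at -3.0 eV at B3LYP-D3(BJ)/def2-SVP. The gap from the HOMO of partner B to the LUMO of partner A at B3LYP-D3(BJ)/def2-SVP, 4.3 eV, is smaller than the gap from the HOMO of partner A to the LUMO of partner B at B3LYP-D3(BJ)/def2-SVP, 7.8 eV.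

Then there is the cost of bending each partner into its saddle-point shape. The electronic distortion energy of partner B at B3LYP-D3(BJ)/def2-SVP in the gas phase, 12.2 kcal/mol, is smaller than that of partner A, 18.4 kcal/mol. Next comes an electronic interaction energy of -15.7 kcal/mol between the two distorted partners at the transition state at B3LYP-D3(BJ)/def2-SVP in the gas phase.

Lengths are one measure of a bond, and bond orders are another. The bond orders are of Wiberg's kind, in the IAO basis and the charges are IAO charges, at B3LYP-D3(BJ)/def2-SVP. For the two new bonds, the bond order of C3-C4 at the transition state, 0.25, is smaller than that of C6-C2, 0.39. Inside the ring, the computed structure has a bond order of 1.59 for N1-N5 at the transition state and a bond order of 1.23 for N5-C6. The alkyne carbons show a bond order of 2.46 for C4-C2.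

How far along the path does all this place the saddle point? C3-C4 has covered 25% of the way to its product bond order, and C6-C2 has covered 37% of the way to its product bond order. On average the two forming bonds stand at 31% of their change in bond order. The blind forecast that the transition state would be early holds: the saddle point is early.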